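Notes to self, methyl shift along its path. Start at the reactant end, where every bond still stands as drawn: `C[C-:8]=[N+:3]=[C:6](N)[C:9](C)(C)[CH3:5]`. C8 carries the formal negative charge and one methyl group, and it is double-bonded to N3, which carries the formal positive charge. N3 is double-bonded on its other side to C6. C6 holds the amino group and the quaternary carbon C9, and C9 holds three methyl groups, one of which is C5.

The product is `C[C:8](=[N:3][C:6](N)=[C:9](C)C)[CH3:5]`. Reading the two drawings against each other: the methyl carbon C5 ends up on C8, so C5-C8 forms. It leaves C9, so C5-C9 breaks. C6-C9 rises to a double bond, and C6-N3 drops to a single bond. The formal charges are gone in the product. C5 travels from one end of the chain C9, C6, N3, C8 to the other end.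

Questions to carry along. How long are C5-C8 and C5-C9 near each end of the bond-changing stretch, and what does the energy do there? Where does the transition state lie? Do the bonds change in one go or in separate stages? How high is the barrier?

Conventions, so I do not mix things up later: the charges are IAO charges and the bond orders are of Wiberg's kind, in the IAO basis. Also, energies are given in electronic energy at B3LYP-D3(BJ)/def2-SVP in the gas phase, unless something else is named, and a barrier is counted from the minimum at the reactant end of the path.

Now walk the path, watching the methyl carbon and its two partners. Near the start of the stretch, look at how C5 stands between C9 and C8: 4% into the stretch of the path in which the bonds change, the electronic energy at B3LYP-D3(BJ)/def2-SVP in the gas phase stands at 30.8 kcal/mol above the minimum at the reactant end of the path; C5-C8 is 2.56 Å long (bond order 0.06), C5-C9 is 1.69 Å long (0.93).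

Next thing to locate is the top of the path. In the calculation, the transition state lies at 41% of the stretch of the path in which the bonds change. As a verdict on its position, judged by how far the bond changes have come, the transition state is central.

For each of the two bonds at C5 there is a marker of progress. On the breaking side, C5-C9 reaches half of its change at 41% of the stretch of the path in which the bonds change. On the forming side, C5-C8 reaches half of its change at 49% of that stretch. As for the number of stages, along the path the bonds change in one stage.

Then the far end of the stretch, where the thing to check is the same pair of distances from C5: 96% into the stretch of the path in which the bonds change, the electronic energy at B3LYP-D3(BJ)/def2-SVP in the gas phase stands at 9.0 kcal/mol above the minimum at the reactant end of the path; C5-C8 is 1.80 Å long (bond order 0.92), C5-C9 is 2.58 Å long (0.02).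

That leaves the height of the climb. The path's own top corresponds to a 55.0 kcal/mol barrier in electronic energy above the minimum at the reactant end of the path at B3LYP-D3(BJ)/def2-SVP in the gas phase. The single-point check on the same geometries comes out as a 58.1 kcal/mol barrier in electronic energy above the minimum at the reactant end of the path at ωB97M-V/def2-TZVP//B3LYP-D3(BJ)/def2-SVP in the gas phase.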